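The ring of atoms in which the bonds change can be traced in the labelled reaction `CC/[CH:9]=[N+:6](/C)[O-:8].C[C:1](C(=O)C(F)(F)F)=[CH2:2]>>CC[C@H:9]1[N:6](C)[O:8][CH2:2][C@@:1]1(C)C(=O)C(F)(F)F`: at the saddle point it holds the five atoms C9, N6, O8, C2 and C1. As drawn, from left to right, this step is a 1,3-dipolar cycloaddition of a nitrone to an alkene. C9 carries an ethyl group and is double-bonded to N6, which bears the positive formal charge, a methyl group and O8 with its negative charge. C1 carries a methyl group and the trifluoroacetyl group and is double-bonded to C2, a methylene end. Two bonds form, C9-C1 and O8-C2. C9-N6 drops to a single bond, and so does C1-C2. In the calculation the transition state is exo, with the trifluoroacetyl carbonyl group s-cis to the reacting C1-C2 double bond. The saddle point and the minima on both sides were optimised at B3LYP-D3(BJ)/def2-SVP, and each other level named below is a single point on those geometries. How high is the barrier at each level, what is the reaction energy, and what shift separates each barrier from that of the geometry's own level?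

Throughout, unless something else is named, an energy here is an electronic energy at B3LYP-D3(BJ)/def2-SVP in the gas phase and a barrier is counted from the separated molecules. The reference for all that comes next is a barrier of 4.7 kcal/mol at B3LYP-D3(BJ)/def2-SVP in the gas phase, in electronic energy, above the separated molecules. Across the whole step, the calculation arrives at a -22.2 kcal/mol reaction energy at B3LYP-D3(BJ)/def2-SVP in the gas phase, in electronic energy, between the separate, relaxed molecules of the two sides.

The single points open with the other level that bears the name of the same functional. For the saddle point it yields a barrier of 14.8 kcal/mol at B3LYP/6-31G(d)//B3LYP-D3(BJ)/def2-SVP in the gas phase, in electronic energy, above the separated molecules. Across the step it gives a -13.0 kcal/mol reaction energy at B3LYP/6-31G(d)//B3LYP-D3(BJ)/def2-SVP in the gas phase, in electronic energy, between the separate, relaxed molecules of the two sides. Set against B3LYP-D3(BJ)/def2-SVP, B3LYP/6-31G(d)//B3LYP-D3(BJ)/def2-SVP raises the barrier, counted from the separated molecules, by 10.1 kcal/mol; both barriers are in electronic energy in the gas phase.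

The remaining four levels share one basis set, and they are taken one functional after another. The first brings a barrier of 9.0 kcal/mol at PBE0-D3(BJ)/def2-TZVP//B3LYP-D3(BJ)/def2-SVP in the gas phase, in electronic energy, above the separated molecules. Its figure for the step is a -22.2 kcal/mol reaction energy at PBE0-D3(BJ)/def2-TZVP//B3LYP-D3(BJ)/def2-SVP in the gas phase, in electronic energy, between the separate, relaxed molecules of the two sides. Set against B3LYP-D3(BJ)/def2-SVP, PBE0-D3(BJ)/def2-TZVP//B3LYP-D3(BJ)/def2-SVP raises the barrier, counted from the separated molecules, by 4.3 kcal/mol; both barriers are in electronic energy in the gas phase.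

Then comes a barrier of 10.6 kcal/mol at M06-2X/def2-TZVP//B3LYP-D3(BJ)/def2-SVP in the gas phase, in electronic energy, above the separated molecules. The product side is reached with a -23.5 kcal/mol reaction energy at M06-2X/def2-TZVP//B3LYP-D3(BJ)/def2-SVP in the gas phase, in electronic energy, between the separate, relaxed molecules of the two sides. Set against B3LYP-D3(BJ)/def2-SVP, M06-2X/def2-TZVP//B3LYP-D3(BJ)/def2-SVP raises the barrier, counted from the separated molecules, by 5.9 kcal/mol; both barriers are in electronic energy in the gas phase.

The last two levels carry related names. One of them supplies a barrier of 12.5 kcal/mol at ωB97X-D/def2-TZVP//B3LYP-D3(BJ)/def2-SVP in the gas phase, in electronic energy, above the separated molecules, and the step as a whole comes out as a -21.8 kcal/mol reaction energy at ωB97X-D/def2-TZVP//B3LYP-D3(BJ)/def2-SVP in the gas phase, in electronic energy, between the separate, relaxed molecules of the two sides. Set against B3LYP-D3(BJ)/def2-SVP, ωB97X-D/def2-TZVP//B3LYP-D3(BJ)/def2-SVP raises the barrier, counted from the separated molecules, by 7.8 kcal/mol; both barriers are in electronic energy in the gas phase.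

The other closes the series with a barrier of 10.3 kcal/mol at ωB97M-V/def2-TZVP//B3LYP-D3(BJ)/def2-SVP in the gas phase, in electronic energy, above the separated molecules, and its value for the step is a -25.6 kcal/mol reaction energy at ωB97M-V/def2-TZVP//B3LYP-D3(BJ)/def2-SVP in the gas phase, in electronic energy, between the separate, relaxed molecules of the two sides. Set against B3LYP-D3(BJ)/def2-SVP, ωB97M-V/def2-TZVP//B3LYP-D3(BJ)/def2-SVP raises the barrier, counted from the separated molecules, by 5.6 kcal/mol; both barriers are in electronic energy in the gas phase.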